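The forecaster had the two drawn molecules, the bonds that change, the method and the question. It had no optimised geometry and no energy.

What do the structures show? In the labelled form the step is `COc1ccc([C:8]#[N+:1][O-:4])cc1.C[C:5]1=[CH:7]C1>>COc1ccc([C:8]2=[N:1][O:4][C@H:7]3C[C@@:5]23C)cc1`. Partner A is `COc1ccc([C:8]#[N+:1][O-:4])cc1`, which bears N1, O4 and C8, and partner B is `C[C:5]1=[CH:7]C1`, which bears C5 and C7. In partner A the carbon C8 hangs on the ring that carries the methoxy group, and the chain runs on from C8 through N1 to O4, with a formal positive charge on N1 and a formal negative one on O4. Partner B is a ring of three carbons with one double bond; C5 carries the methyl group and C7 a hydrogen. C8-C5 forms and O4-C7 forms. C5-C7 drops to a single bond, and C8-N1 drops from a triple to a double bond. The product `COc1ccc([C:8]2=[N:1][O:4][C@H:7]3C[C@@:5]23C)cc1` holds the three-membered ring still closed, sharing C5 and C7 with a new ring.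

What did the forecaster make of the two new bonds? The forecaster reasoned that the carbon-carbon bond would be the more advanced of the two. It reasoned that the methyl-bearing carbon could carry some positive character while that bond grows. The contact from oxygen to the carbon with the hydrogen was expected to trail. It therefore guessed a tighter carbon-carbon contact and a wider oxygen-carbon contact at the saddle point.

What did it make of the energy? The forecaster argued that opening the double bond of the small ring should release a great deal of energy. The forecaster concluded that this release would pull the saddle point toward the reactant side. It expected the climb to come out under that of an ordinary alkene with the same dipole. The forecaster thought that counting from the complex of the two molecules would add a small amount to the climb.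

Now the geometry. At the saddle point the reacting atoms form a ring of five atoms, and the vibrational analysis finds a single imaginary frequency of 422i cm-1. The optimised structure has a C8-C5 distance of 2.30 Å at the transition state. On this carbon-carbon contact, the forecast of 2.20 Å for C8-C5 is 0.10 Å shorter than the calculated value and counts as a hit. For the contact from oxygen the same structure has an O4-C7 distance of 2.33 Å. The forecast of 2.45 Å for O4-C7 is 0.12 Å longer than the calculated value and counts as a hit. For scale, the path ends with a C8-C5 distance of 1.50 Å at the product end of the path and an O4-C7 distance of 1.41 Å.

How far have the bonds come at that point? A convention is needed here: by bond order is meant the Wiberg bond order in the IAO basis, by charge the IAO charge, at B3LYP-D3(BJ)/def2-SVP. The analysis finds C8-C5 with a bond order of 0.23 at the transition state and O4-C7 with a bond order of 0.20. Among the bonds already present it finds C8-N1 with a bond order of 2.10, C5-C7 with a bond order of 1.64 and N1-O4 with a bond order of 1.41. Expressed as progress, the two forming bonds have made 22% of their change in bond order on average. As to where the saddle point lies, the blind forecast that the transition state would be early holds: the transition state is early.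

What does it cost to reach that shape? One more convention: energies are given in electronic energy with zero-point energy at ωB97M-V/def2-TZVP//B3LYP-D3(BJ)/def2-SVP in the gas phase, unless something else is named, and a barrier is counted from the complex of the two partners. Bending the chain of atoms C8, N1 and O4 takes 14.8 kcal/mol of electronic energy to distort partner A into its transition-state shape at B3LYP-D3(BJ)/def2-SVP in the gas phase. The small ring takes 6.1 kcal/mol of electronic energy to distort partner B into its transition-state shape at B3LYP-D3(BJ)/def2-SVP in the gas phase. Against these stands an electronic interaction energy of -13.0 kcal/mol between the two distorted partners at the transition state at B3LYP-D3(BJ)/def2-SVP in the gas phase. In the calculation, the 14.8 kcal/mol of electronic energy to distort partner A, the 6.1 kcal/mol of electronic energy to distort partner B and the electronic interaction energy of -13.0 kcal/mol between them add up to the barrier of 7.9 kcal/mol in electronic energy above the separated molecules at B3LYP-D3(BJ)/def2-SVP in the gas phase.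

Where does the path end? The computed path has a reaction energy of -63.0 kcal/mol in electronic energy with zero-point energy between the minima at the two ends of the path at ωB97M-V/def2-TZVP//B3LYP-D3(BJ)/def2-SVP in the gas phase.

How high is the climb in the quantity that was asked for? The calculation gives a barrier in electronic energy with zero-point energy above the complex of the two partners at ωB97M-V/def2-TZVP//B3LYP-D3(BJ)/def2-SVP in the gas phase that comes to 16.9 kcal/mol. The blind forecast of 9.0 kcal/mol for the barrier in electronic energy with zero-point energy above the complex of the two partners at ωB97M-V/def2-TZVP//B3LYP-D3(BJ)/def2-SVP in the gas phase lies 7.9 kcal/mol under the calculated value.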